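`FC(F)(F)c1ccc(/[CH:5]=[CH:1]/[CH2:4][SiH3:8])cc1>>FC(F)(F)c1ccc([C@@H:5]([CH:1]=[CH2:4])[SiH3:8])cc1`

`CC(=O)/[CH:5]=[CH:1]/[CH2:4][SiH3:8]>>CC(=O)[C@H:5]([CH:1]=[CH2:4])[SiH3:8]`

The two reactions shown share their class: either one, taken from left to right as drawn, is a 1,3-silyl shift of an allylsilane.

The single change between the two structures is the group on C5: a 4-(trifluoromethyl)phenyl ring in the 4-(trifluoromethyl)phenyl member, an acetyl group in the acetyl member. On the left-hand side of each reaction stands the allylsilane, with its silyl group on the methylene carbon C4. C4 is bonded to C1, and C1 is joined to C5 by the double bond. On the right-hand side stands an isomer with the silyl group on C5 and a terminal double bond between C1 and C4. The right-hand side has the bond Si8-C5, which the left-hand side lacks, and Si8-C4 is gone. C4-C1 rises to a double bond and C1-C5 drops to a single bond. On both sides the changed group is bonded directly to C5, an atom whose bonds change. In the 4-(trifluoromethyl)phenyl member a ring carbon is the atom bonded to C5, and the trifluoromethyl group stands at the opposite corner of the ring, further off. In the acetyl member the carbonyl carbon is the atom bonded to C5, with the oxygen and the methyl group one bond further off.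

Two reaction energies within 1.0 kcal/mol of each other are too close to call; otherwise the more negative one is named as the lower; the same structures, optimised at B3LYP-D3(BJ)/def2-SVP, are used for both kinds of energy, and the harmonic frequencies come from that level; only the kind of energy changes; level and medium stay B3LYP-D3(BJ)/def2-SVP and the gas phase; a reaction energy is, for both members, the difference between the reactant and the product, each at its lowest located minimum, left-hand side subtracted from right-hand side; a molecule's zero-point-corrected energy takes in, beside the electronic energy, the energy that its harmonic vibrations keep at absolute zero.

The reaction energies in electronic energy are 6.5 kcal/mol (the 4-(trifluoromethyl)phenyl member) and 4.2 kcal/mol (the acetyl member), so that the acetyl member lies 2.3 kcal/mol lower.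

In the zero-point-corrected energy the reaction energy of the 4-(trifluoromethyl)phenyl member is 6.3 kcal/mol and that of the acetyl member 4.1 kcal/mol; the two differ by 2.2 kcal/mol, with the acetyl member the lower.

The acetyl member's reaction energy less the 4-(trifluoromethyl)phenyl member's equals the energy of an exchange on paper, in which the acetyl member's reaction runs forwards and the 4-(trifluoromethyl)phenyl member's backwards.

From electronic energy to the zero-point-corrected energy, -0.2 kcal/mol is the shift of the 4-(trifluoromethyl)phenyl member's reaction energy and -0.1 kcal/mol that of the acetyl member's; the difference between the two changes by 0.1 kcal/mol, from -2.3 kcal/mol to -2.2 kcal/mol.

From 195 reactions of this class 253 pairs were formed and counted: 0.2 kcal/mol is the median size of a difference's change, 0.2 kcal/mol that of a reaction energy's shift; in eight pairs out of ten the change is 0.3 kcal/mol or less; ranking is possible in electronic energy for 141 pairs: in the zero-point-corrected energy the ranking comes out the same in 127, opposite in none, too close to call in 14; this pair was itself counted for the class.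

Given a further pair from this class, take the difference as it stands in electronic energy and use that value in the zero-point-corrected energy: eight pairs out of ten stay within 0.3 kcal/mol; of the 141 ranked pairs the ranking survives in 127; in this class one reaction energy alone shifts no more than a difference changes: 0.2 kcal/mol against 0.2 kcal/mol in the median; agreement between the two settings is counted; the accuracy of the harmonic treatment is a separate matter.

Held against that rule, this pair's difference changes by 0.1 kcal/mol, within the rule's 0.3 kcal/mol; in electronic energy as in the zero-point-corrected energy, the lower reaction energy belongs to the acetyl member.

How often such an estimate holds was counted on some computed cases of the class; for further cases it may hold less often.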